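Student: How do I get from the two drawn structures of this rearrangement to a barrier and a reaction energy?

Here is the problem as it is set. Consider the step `C=[C:9]=[C:6](C)[O:5][C@@H:2](C)O>>C=[C:9]([C:6](C)=[O:5])[C@@H:2](C)O`. Give the barrier and the reaction energy of this step. On the convention: what follows is electronic energy at B3LYP-D3/TZVP in the gas phase wherever nothing else is named, with each barrier counted from the reactant as the data set optimised it on its own. The energies are the RGD1 data set's own, at B3LYP-D3/TZVP; the set assigned the saddle point to this reaction with a trained classifier and reports no path followed from it at a DFT level; bond orders and charges are ours, at B3LYP-D3(BJ)/def2-SVP on the data set's geometries. The data set lists this step in the opposite direction: the side told here as the reactant is the one that it lists as the product, and the barrier told here is counted from the data set's own energies of the saddle point and of that side.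

Let us begin with the drawings. The reactant `C=[C:9]=[C:6](C)[O:5][C@@H:2](C)O` has an allene unit whose middle carbon is C9. Next to it stands C6, which bears a methyl group and the ether oxygen O5. O5 is bonded to C2, a carbon with a methyl group and a hydroxyl group. In the product `C=[C:9]([C:6](C)=[O:5])[C@@H:2](C)O` the atom C2 is bonded to C9, and C6 and O5 are drawn as a carbonyl group. Setting the two drawings side by side gives the list of changes. C2-O5 breaks. C2-C9 forms. C6-C9 drops to a single bond. C6-O5 rises to a double bond. The four atoms C2, O5, C6 and C9 make up a ring of four atoms at the transition state, in which C2 has contact with both O5 and C9.

What kind of saddle point goes with such a shift, and how high does it stand? A forecaster who saw only the structures reasoned that a shift of a saturated carbon in a four-membered arrangement is electronically disfavoured. It expected a polarised transition state with both partial bonds long. The forecaster argued that the methyl and hydroxyl groups on C2 could support positive charge. It thought that O5, C6 and C9 could share the negative charge between them. The forecaster concluded that this polarity should keep the barrier below that of a nonpolar shift of the same kind. It also reasoned that the gas phase would offer no help. For the geometry the forecaster expected a stretched C2-O5 contact and a longer C2-C9 contact, since it thought that the carbon-carbon bond would be at an early stage at the saddle point.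

Now the geometry from the calculation. The saddle point shows 2.29 Å for C2-O5 and 2.71 Å for C2-C9 at the transition state. On the breaking bond: the forecast of 2.05 Å for C2-O5 came out 0.24 Å too short. On the forming bond: the forecast of 2.25 Å for C2-C9 came out 0.46 Å too short.

The next question is how far each bond has changed in this one picture. A word on the quantities: the charges are IAO charges and the bond orders are of Wiberg's kind, in the IAO basis, at B3LYP-D3(BJ)/def2-SVP on the data set's geometries. On the two bonds to C2: C2-O5 has made 73% of its change in bond order at the transition state, and C2-C9 has made 16% of its change in bond order. The other two sides of the ring show a C6-C9 bond order of 1.49 and a C6-O5 bond order of 1.35. The question of polarity is one for the charges, and the calculation gives C2 with a charge of 0.27 e, O5 with a charge of -0.56 e and C9 with a charge of -0.20 e.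

Then the height. For this step the calculation gives a barrier of 52.8 kcal/mol in electronic energy at B3LYP-D3/TZVP in the gas phase (above the reactant as the data set optimised it on its own). On the barrier: the blind forecast of 36.0 kcal/mol for the barrier in electronic energy at B3LYP-D3/TZVP in the gas phase (above the reactant as the data set optimised it on its own) came out 16.8 kcal/mol too low.

What remains is the balance between the two sides, where an allenyl ether is exchanged for a ketone with a neighbouring double bond. The calculation gives a -26.9 kcal/mol reaction energy in electronic energy at B3LYP-D3/TZVP in the gas phase (between the molecules of the two sides, each as the data set optimised it on its own). For the way back it gives a reverse barrier of 79.7 kcal/mol in electronic energy at B3LYP-D3/TZVP in the gas phase (above the product as the data set optimised it on its own).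

In short: a barrier of 52.8 kcal/mol in electronic energy at B3LYP-D3/TZVP in the gas phase (above the reactant as the data set optimised it on its own); a reaction energy of -26.9 kcal/mol in electronic energy at B3LYP-D3/TZVP in the gas phase (between the molecules of the two sides, each as the data set optimised it on its own).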